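Which groups sit on the reacting atoms of `CS(=O)(=O)[C-:3]([N+:7](C)=[CH2:5])[C:6](C1CCC1)=[O:1]>>CS(=O)(=O)[C:3]1=[C:6](C2CCC2)[O:1][CH2:5][N:7]1C`?

The step drawn here, read from left to right, is a ring closure of an acyl azomethine ylide to a 4-oxazoline.

What does each reacting atom carry in `[CH2:5]=[N+:7](C)[C-:3]([C:6](=[O:1])C1CCC1)S(C)(=O)=O`? C3 bears the formal negative charge and has three neighbours: the sulfur of a methylsulfonyl group, N7 and C6. N7 bears the formal positive charge, a methyl group and a double bond to C5. C5 is a methylene end with two hydrogens. C6 carries a cyclobutyl group and is double-bonded to O1.

Which bonds change between these atoms? C5-O1 forms, and this new bond joins the carbonyl oxygen to the methylene end. C3-C6 rises to a double bond. N7-C5 drops to a single bond. C6-O1 drops to a single bond.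

What does the new molecule contain? In `C[N:7]1[CH2:5][O:1][C:6](C2CCC2)=[C:3]1S(C)(=O)=O` a five-membered ring runs through O1, C5, N7, C3 and C6. This molecule carries no formal charge.

No structure was relaxed in a solvent model: each such model acts on the gas-phase geometries as they are; barriers are heights above the reactant at its lowest located minimum; every barrier here is an electronic energy at B3LYP-D3(BJ)/def2-SVP.

This step's barrier is 4.5 kcal/mol in a conductor-like polarizable continuum model of acetonitrile and 4.0 kcal/mol in the SMD (solvation model based on density) continuum model of acetonitrile, and the shift is -0.5 kcal/mol.

With 55 steps of this class counted, the same change of model shifts the barrier by -0.5 kcal/mol in the median, and by -0.7 kcal/mol to -0.4 kcal/mol in eight of ten; this step, itself counted, lies within that span.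

When a further step of the class is taken up, to get the barrier in the SMD model of acetonitrile, take 0.5 kcal/mol off the one in the conductor-like model of acetonitrile, the margin being 0.2 kcal/mol, the farthest that the span runs from its median; no error of a continuum model is in that margin, only the spread of the shift.

Put to this step, the rule gives 4.5 kcal/mol less 0.5 kcal/mol, or 4.0 kcal/mol: to the tenth the barrier computed in the SMD model of acetonitrile; had nothing been taken off, 0.5 kcal/mol would lie between the two.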